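The bonds to make in `[N-:5]=[N+:3]=[O:4].CC(=O)O[CH:6]=[C:8](C)C>>CC(=O)O[C@@H:6]1[N:5]=[N:3][O:4][C:8]1(C)C` are O4-C8 and N5-C6, and O4-N3 and C8-C6 each drop to a single bond. As drawn, from left to right, this step is a 1,3-dipolar cycloaddition of nitrous oxide to an alkene. The nitrous oxide, `[N-:5]=[N+:3]=[O:4]`, is a three-atom chain with N3 in the middle: N5 at one end carries the negative formal charge, N3 carries the positive one, and O4 stands at the other end, double-bonded to N3. The alkene, `CC(=O)O[CH:6]=[C:8](C)C`, has its double bond between C6 and C8. C6 carries one hydrogen and the single-bonded oxygen of an acetate ester, and C8 carries two methyl groups. What is new in the product, `CC(=O)O[C@@H:6]1[N:5]=[N:3][O:4][C:8]1(C)C`, is a five-membered ring of C6, N5, N3, O4 and C8 with no formal charges: C6 now bears N5 beside its hydrogen and acetate oxygen, and C8 bears O4 beside its two methyl groups. The geometries come from B3LYP-D3(BJ)/def2-SVP; the barriers, electronic energies in the gas phase, count from the separated molecules. From B3LYP-D3(BJ)/def2-SVP to B3LYP-D3(BJ)/def2-TZVP this step's barrier goes from 24.8 kcal/mol to 28.1 kcal/mol: by +3.3 kcal/mol. Of its class 284 steps are computed alike: for them that move has a median of +3.4 kcal/mol, and eight of ten lie between +3.0 kcal/mol and +4.0 kcal/mol: this step lies inside that span. For a next step computed alike, put the B3LYP-D3(BJ)/def2-TZVP barrier at the B3LYP-D3(BJ)/def2-SVP barrier plus the class's median, allowance 0.6 kcal/mol: among the steps counted the allowance covered eight of ten or more. Left as it stands, this step's 24.8 kcal/mol at B3LYP-D3(BJ)/def2-SVP lies 3.3 kcal/mol from its barrier at B3LYP-D3(BJ)/def2-TZVP; the sum with the median, 28.2 kcal/mol, is 0.1 kcal/mol off, within the allowance. This step is itself among the 284 steps counted.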